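`C1CC1[CH2:7][OH:1].COC[C:3](C)=[O:2]`

Two bonds have to form, H7-C3 and H1-O2, and two have to break, H7-C7 and O1-H1, in the reaction `C1CC1[CH2:7][OH:1].COC[C:3](C)=[O:2]>>C1CC1[CH:7]=[O:1].COC[C@@H:3](C)[OH:2]`. The step drawn here, read from left to right, is an uncatalysed transfer of two hydrogens from an alcohol to a carbonyl group. The alcohol is cyclopropylmethanol, `[OH:1][CH2:7]C1CC1`, and the carbonyl partner is the ketone methoxyacetone, `COC[C:3](C)=[O:2]`. In the alcohol, C7 bears O1, H7, a second hydrogen and a three-membered carbon ring, and O1 carries H1. In the ketone, C3 is double-bonded to O2 and bears a methyl group and a methoxymethyl group. H7 passes from C7 to C3, and H1 passes from O1 to O2. C7-O1 rises to a double bond, which gives cyclopropanecarbaldehyde, `[O:1]=[CH:7]C1CC1`, with one hydrogen on C7. C3-O2 drops to a single bond, which gives the alcohol `COC[C@@H:3](C)[OH:2]`, whose hydroxyl group holds O2 and H1. C3 in this alcohol carries four different groups, and the drawing fixes one configuration at this stereocentre. All barriers rest on electronic energies from B3LYP-D3(BJ)/def2-SVP; barriers are heights above the separated molecules; a solvent model enters by single points alone, on the geometries optimised in the gas phase. For this step a barrier of 20.7 kcal/mol in a conductor-like polarizable continuum model of acetonitrile stands beside one of 20.3 kcal/mol in the SMD (solvation model based on density) continuum model of acetonitrile; the shift with the change of model is -0.4 kcal/mol. Across the 249 steps counted in this class, the shift of the barrier has -0.8 kcal/mol as its median and -1.0 kcal/mol to -0.5 kcal/mol as the span of eight in ten; this step belongs to those counted and lies above that span. With a further step of the class in view, take 0.8 kcal/mol off the value in the conductor-like model of acetonitrile, and the result estimates that step's barrier in the SMD model of acetonitrile, plus or minus 0.3 kcal/mol (so far does the span reach from its median); such a margin leaves each model's own error aside. With this step's own numbers the rule reads 20.7 kcal/mol less 0.8 kcal/mol, or 19.9 kcal/mol; the calculation in the SMD model of acetonitrile gives 20.3 kcal/mol; the gap, 0.4 kcal/mol, lies outside the margin; the barrier in the conductor-like model of acetonitrile, left as it is, lies just as far from the value computed in the SMD model of acetonitrile, 0.4 kcal/mol. On the same geometries the more reliable ωB97M-V/def2-TZVP puts this step's gas-phase barrier 9.5 kcal/mol higher than B3LYP-D3(BJ)/def2-SVP does.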